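In `[BH3-:3][NH3+:6].FC(F)[C:5](C1CC1)=[O:8]>>[BH2:3][NH2:6].FC(F)[C@H:5](C1CC1)[OH:8]`, four bonds have to change: H6-O8 and H3-C5 form, and H6-N6 and B3-H3 break. C5-O8 drops to a single bond in the same step. One reactant is ammonia borane, with boron B3 joined to nitrogen N6, a negative formal charge drawn on B3 and a positive one on N6. B3 carries three hydrogens, H3 among them, and N6 carries three hydrogens, H6 among them. The other reactant is a ketone. Its carbonyl carbon C5 is double-bonded to O8 and carries a difluoromethyl group and a cyclopropyl group. The difluoromethyl carbon holds two fluorines and one hydrogen. The cyclopropyl group is a ring of three carbons. In the products, C5 bears the former H3 and O8 is a hydroxyl oxygen bearing the former H6, and C5 is now a stereocentre with four different groups on it. B3 and N6 each hold two hydrogens, and that molecule is drawn with no formal charges.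

A card (a summary in numbers, counted over reactions of one class) of this reaction's class rests on 41 reactions that we have computed ourselves; each is, as drawn, a transfer of two hydrogens from an amine borane to a carbonyl group; they all pair ammonia borane with an aldehyde whose formyl group stands on a saturated carbon, or a ketone, or an amine borane with formaldehyde, an aldehyde whose formyl group stands on a saturated carbon, or a ketone; in all they have 8 to 11 non-hydrogen atoms. Energies are electronic energies at ωB97M-V/def2-TZVP//B3LYP-D3(BJ)/def2-SVP in the gas phase; a barrier counts from the separated molecules. The card's barriers have a median of 3.4 kcal/mol; eight of ten lie between 1.3 kcal/mol and 7.8 kcal/mol. As an estimate for a member left out, the median of the others has a mean absolute error of 2.3 kcal/mol; for 46% of the members it lies within two kcal/mol. The estimate for this reaction is 3.6 kcal/mol: the median of the members beside it. The barrier that the calculation finds for this reaction is 3.1 kcal/mol. The range of eight in ten of the card's barriers has this one inside it. At 0.5 kcal/mol too high, the estimate's miss is smaller than the card's mean error of 2.3 kcal/mol. At the saddle point, the card has H6-O8 between 1.31 Å and 1.44 Å in eight of ten reactions and estimates 1.38 Å; calculated: 1.41 Å; the card has H3-C5 between 1.37 Å and 1.42 Å in eight of ten reactions and estimates 1.40 Å; calculated: 1.40 Å; the card has H6-N6 between 1.11 Å and 1.18 Å in eight of ten reactions and estimates 1.14 Å; calculated: 1.13 Å; the card has B3-H3 between 1.35 Å and 1.38 Å in eight of ten reactions and estimates 1.36 Å; calculated: 1.36 Å.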